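Good morning, everyone. Start at the reactant end of the path, with the open-chain cation on the left of this step, labels on the reacting atoms: `CC/[CH:5]=[CH:4]/[C+](C(F)(F)F)[CH:9]=[CH2:3]>>CC[C@H:5]1[CH2:3][CH+:9]C(C(F)(F)F)=[CH:4]1`. Five carbons form the reacting chain: C5, C4, a central carbon without a label, C9 and C3. Trace it with your finger along the chain. The central carbon carries the formal positive charge and the trifluoromethyl group. C4 and C5 share a double bond, and C5 also carries an ethyl group. C9 and C3 share another double bond, and C3 is a methylene end.

Now read the right-hand side. C3 and C5 are bonded there, so a ring closes. The product holds a five-membered ring. C3-C5 is the one new bond. C4-C5 drops to a single bond, and so does C3-C9. The remaining double bond of the ring joins C4 to the central carbon, and the formal positive charge stands on C9. The trifluoromethyl group stays on the central carbon, and the ethyl group stays on C5. Count the hydrogens too: C3 is a methylene group on both sides and C5 carries one hydrogen on both sides, so the hydrogens stay where they are. The step drawn here, read from left to right, is a 4 pi electrocyclic ring closure of a pentadienyl cation.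

For the energies, the level is B3LYP-D3(BJ)/def2-SVP in the gas phase and the energies are given in electronic energy, unless something else is named; a barrier is counted from the minimum at the reactant end of the path. And bond orders are Wiberg bond orders in the IAO basis and charges are IAO charges. Now follow the path from the reactant end. The path has a single stage. Keep your eye on C3-C5, the bond that closes the ring. 26% into the stretch of the path in which the bonds change, the electronic energy at B3LYP-D3(BJ)/def2-SVP in the gas phase stands at 5.2 kcal/mol above the minimum at the reactant end of the path; C3-C5 is 2.55 Å long (bond order 0.18).

Where does the transition state lie? The transition state comes at 55% of the stretch of the path in which the bonds change. How high does it stand? The calculation gives a 7.2 kcal/mol barrier in electronic energy above the minimum at the reactant end of the path at B3LYP-D3(BJ)/def2-SVP in the gas phase. Beside it stands a 4.7 kcal/mol barrier in electronic energy above the minimum at the reactant end of the path at ωB97M-V/def2-TZVP//B3LYP-D3(BJ)/def2-SVP in the gas phase. Look once more at C3-C5. 55% into the stretch of the path in which the bonds change, the electronic energy at B3LYP-D3(BJ)/def2-SVP in the gas phase stands at 7.2 kcal/mol above the minimum at the reactant end of the path; C3-C5 is 2.19 Å long (bond order 0.38). The point at 55% of that stretch is not the path's end: its energy stands 19.9 kcal/mol above the minimum at the product end of the path. For the step as a whole, you get a reaction energy of -12.7 kcal/mol in electronic energy between the minima at the two ends of the path at B3LYP-D3(BJ)/def2-SVP in the gas phase.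

And what kind of transition state is this, early or late? Judged by how far the bond change has come at the transition state, 33% (under 40% early, over 60% late), the transition state is early; the per cent of the stretch says where it lies on the way, which is another measure. How far along the stretch must you go for the change in C3-C5? C3-C5 reaches half of its change at 67% of the stretch of the path in which the bonds change.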